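`CCC/[CH:8]=[CH:4]/[O:7][CH2:9]/[CH:1]=[CH:6]\C`

Six atoms carry all the change in this step: C8, C4, O7, C9, C1 and C6, and at the saddle point they form a ring of six atoms in the boat shape. The reactant `CCC/[CH:8]=[CH:4]/[O:7][CH2:9]/[CH:1]=[CH:6]\C` is an open chain in which O7 links the two parts. On one side of O7 stands C4, doubly bonded to C8, which bears the propyl chain. On the other side stands the methylene carbon C9, then C1, doubly bonded to C6, which bears a methyl group. The chain ends C8 and C6 are not bonded in the reactant.

In the product `CCC[C@@H:8]([C@H:6](C)[CH:1]=[CH2:9])[CH:4]=[O:7]` the C8-C6 bond forms and the O7-C9 bond breaks. C4-O7 rises to a double bond and gives the aldehyde group; C9-C1 rises to a double bond and gives the terminal vinyl group. C8-C4 drops to a single bond, and C1-C6 drops to a single bond. C8 and C6 each become stereocentres of the product.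

The structures leave the energies open. How high is the barrier of this step, and how far does the number depend on the level at which it is evaluated? For what comes next, the level is B3LYP-D3(BJ)/def2-SVP in the gas phase and the energies are given in electronic energy, unless something else is named; a barrier is counted from the reactant at its lowest located minimum. All geometries stem from that one optimisation, and each further level is a single point on them.

For the climb to the boat saddle point, with the saddle point and the minima on both sides kept as optimised at B3LYP-D3(BJ)/def2-SVP, the barrier in electronic energy above the reactant at its lowest located minimum in the gas phase comes to 31.2 kcal/mol at B3LYP-D3(BJ)/def2-SVP, 29.5 kcal/mol at B3LYP-D3(BJ)/def2-TZVP and 39.4 kcal/mol at M06-2X/6-31G(d).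

What does the step release? The geometry's own level yields a reaction energy in electronic energy between the separate, relaxed molecules of the two sides at B3LYP-D3(BJ)/def2-SVP in the gas phase that comes to -14.0 kcal/mol. The same quantity with the other basis set is a reaction energy in electronic energy between the separate, relaxed molecules of the two sides at B3LYP-D3(BJ)/def2-TZVP//B3LYP-D3(BJ)/def2-SVP in the gas phase that comes to -14.0 kcal/mol. The third level returns a reaction energy in electronic energy between the separate, relaxed molecules of the two sides at M06-2X/6-31G(d)//B3LYP-D3(BJ)/def2-SVP in the gas phase that comes to -14.2 kcal/mol.

There remain the shifts of the barrier. As for the first of them, set against B3LYP-D3(BJ)/def2-SVP, B3LYP-D3(BJ)/def2-TZVP//B3LYP-D3(BJ)/def2-SVP lowers the barrier, counted from the reactant at its lowest located minimum, by 1.6 kcal/mol, both in electronic energy in the gas phase. As for the second, set against B3LYP-D3(BJ)/def2-SVP, M06-2X/6-31G(d)//B3LYP-D3(BJ)/def2-SVP raises the barrier, counted from the reactant at its lowest located minimum, by 8.3 kcal/mol, both in electronic energy in the gas phase.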